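We have two bonds to make in `[CH:4]#[N+:2][NH-:8].CC(=O)OC[C:7]#[C:6]C>>CC(=O)OC[c:7]1[nH:8][n:2][cH:4][c:6]1C`, and they are C4-C6 and N8-C7. None has to be broken outright: C4-N2 and C6-C7, both drawn triple on the left, remain bonds between the same atoms on the right. As drawn, from left to right, this step is a 1,3-dipolar cycloaddition of a nitrile imine to an alkyne.

Let us read the partners slowly. In `[CH:4]#[N+:2][NH-:8]` the chain runs C4, N2, N8: C4 carries a hydrogen, N2 carries the formal positive charge, and N8 carries a hydrogen and the formal negative charge. The two ends of that chain, C4 and N8, are the atoms that take up the new bonds. In `C[C:6]#[C:7]COC(C)=O` the triple bond joins C6, which bears a methyl group, to C7, which bears a methylene linked through oxygen to the ester group. On the other side of the board stands `CC(=O)OC[c:7]1[nH:8][n:2][cH:4][c:6]1C`, with a ring of five atoms: C7, N8, N2, C4 and C6. C7 keeps its ester arm and is bonded to N8; C6 keeps its methyl group and is bonded to C4; the hydrogens on N8 and C4 stay where they are.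

Now we walk the path, and we fix our terms for it. What follows is electronic energy at B3LYP-D3(BJ)/def2-SVP in the gas phase, with each barrier counted from the complex of the two partners, wherever nothing else is named. Bond orders are Wiberg bond orders in the IAO basis and charges are IAO charges.

Where on the stretch in which those bonds change does the transition state lie? The transition state lies at 24% of the stretch of the path in which the bonds change. C4, N2, N8, C7 and C6 form a ring of five atoms at the transition state. We look there at C4 with C6 and at N8 with C7: once 24% of the stretch of the path in which the bonds change lies behind, the electronic energy at B3LYP-D3(BJ)/def2-SVP in the gas phase has come to 15.9 kcal/mol above the complex of the two partners; C4-C6 measures 2.39 Å (bond order 0.23), N8-C7 measures 2.29 Å (0.23).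

How high is the barrier? We have a 15.9 kcal/mol barrier in electronic energy above the complex of the two partners at B3LYP-D3(BJ)/def2-SVP in the gas phase. Beside it stands a 16.9 kcal/mol barrier in electronic energy above the complex of the two partners at ωB97M-V/def2-TZVP//B3LYP-D3(BJ)/def2-SVP in the gas phase.

How far have the two forming bonds come on their way at that point? Early or late is judged here by the bond orders: on average the two forming bonds have come 18% of their way at the transition state (early under 40%, late over 60%), which makes it early; the place on the way, in per cent of the stretch, is a second measure. Is one of the two ahead there? N8-C7 and C4-C6 are about equally far along at the transition state. And along the whole stretch, do C4-C6 and N8-C7 change together or one after the other? Along the path N8-C7 and C4-C6 change together.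

Then we turn to the same pairs of atoms, C4 with C6 and N8 with C7, at the next stop on the path: once 49% of the stretch of the path in which the bonds change lies behind, the electronic energy at B3LYP-D3(BJ)/def2-SVP in the gas phase has come to 2.1 kcal/mol above the complex of the two partners; C4-C6 measures 2.07 Å (bond order 0.61), N8-C7 measures 2.01 Å (0.58). At 49% of that stretch the path is not yet at its end: the energy there lies 103.2 kcal/mol above the minimum at the product end of the path. The calculation gives a reaction energy of -101.1 kcal/mol in electronic energy between the minima at the two ends of the path at B3LYP-D3(BJ)/def2-SVP in the gas phase.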